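Start with what the drawings show. In `C/[C:9](N)=[C:3](/C)[C:5]([NH2:2])=[O:7]`, N2 sits on the carbonyl carbon C5, and C5 is joined to C3. C3 carries a methyl group and a double bond to C9, and C9 holds a second methyl group and an amino group. The second molecule, `C[NH:2][C:5](=[O:7])/[C:3](C)=[C:9](\C)N`, has the same skeleton, with one hydrogen on N2 replaced by a methyl group. Call them the hydrogen member and the methyl member.

The hydrogen member runs as `C/[C:3]([C:5](=[O:7])[NH2:2])=[C:9](/C)N>>C[C:3](=[C:5]=[O:7])[C:9](C)(N)[NH2:2]`. N2 moves off C5 and onto C9, and C3, C5 and O7 end up as a ketene. C9-N2 forms and C5-N2 breaks, while C3-C9 drops to a single bond and C5-C3 rises to a double bond. The transition state holds a four-membered ring of N2, C5, C3 and C9, with C5-O7 outside it. The one change therefore stands on the very atom that trades one carbon partner for another.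

From the structures, two sets of effects would pull in opposite directions. The forecaster expected the methylated nitrogen to give its lone pair a little more strongly to the carbonyl in the reactant. Breaking C5-N2 should then give up a little more. The forecaster also expected some cost from the added methyl group meeting the groups on C3 and C9. Against this, the forecaster argued that a methylated nitrogen would be the more nucleophilic partner for C9, and that the methyl would support the positive character building on nitrogen. The forecaster judged that donor quality should count for more than the other two effects. The forecaster concluded that the methyl member should have the lower barrier, and it guessed a figure for the gap.

What follows is electronic energy at ωB97M-V/def2-TZVP on geometries from B3LYP-D3(BJ)/def2-SVP in the gas phase wherever nothing else is named, with each barrier counted from the minimum at the reactant end of the path. The blind forecast that the methyl member would have the lower barrier holds: the barrier in electronic energy above the minimum at the reactant end of the path at ωB97M-V/def2-TZVP//B3LYP-D3(BJ)/def2-SVP in the gas phase for the hydrogen member, 45.7 kcal/mol, is higher than that for the methyl member, 43.6 kcal/mol. On the size of the gap, the blind forecast of 1.5 kcal/mol for the gap by which the methyl member would lie below the other, both barriers taken in electronic energy above the minimum at the reactant end of the path at ωB97M-V/def2-TZVP//B3LYP-D3(BJ)/def2-SVP in the gas phase, came out 0.6 kcal/mol too small, which counts as a hit. In the calculation, the barrier in electronic energy above the minimum at the reactant end of the path at ωB97M-V/def2-TZVP//B3LYP-D3(BJ)/def2-SVP in the gas phase of the methyl member lies 2.1 kcal/mol below that of the hydrogen member.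

Now to the transition states themselves. By bond order is meant the Wiberg bond order in the IAO basis, by charge the IAO charge, at B3LYP-D3(BJ)/def2-SVP. Take the new bond from N2 to C9: the share of its change in bond order that C9-N2 has made at the transition state of the hydrogen member, 46%, and the share of its change in bond order that N2-C9 has made at the transition state of the methyl member, 47%, are about the same. At the other side of the migrating nitrogen, the share of its change in bond order that C5-N2 has made at the transition state of the hydrogen member, 32%, and the share of its change in bond order that N2-C5 has made at the transition state of the methyl member, 33%, are about the same. As for the position on the path, the transition state is early in both members.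

The charges come next, beginning with the atom that carries the change: the charge on N2 at the transition state of the methyl member, -0.30 e, is more positive than that at the transition state of the hydrogen member, -0.45 e. At the receiving carbon, the charge on C9 at the transition state of the hydrogen member, 0.29 e, and that at the transition state of the methyl member, 0.27 e, are about the same. At the carbon that N2 is leaving, the charge on C5 at the transition state of the hydrogen member, 0.35 e, and that at the transition state of the methyl member, 0.34 e, are about the same.

Turning to where the step ends, the reaction energy in electronic energy between the minima at the two ends of the path at ωB97M-V/def2-TZVP//B3LYP-D3(BJ)/def2-SVP in the gas phase for the hydrogen member, 25.1 kcal/mol, is lower than that for the methyl member, 27.0 kcal/mol.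

One check remains, on the geometry method itself. The hydrogen member there has a 45.2 kcal/mol barrier in electronic energy above the minimum at the reactant end of the path at B3LYP-D3(BJ)/def2-SVP in the gas phase for the hydrogen member. Its partner has a 43.4 kcal/mol barrier in electronic energy above the minimum at the reactant end of the path at B3LYP-D3(BJ)/def2-SVP in the gas phase for the methyl member.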